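`C[C:1](=O)[O:8]/[C:6](C)=[CH:9]\[C:2](C)=[N:5]\c1ccncc1>>C[C:1](=O)[N:5](c1ccncc1)/[C:2](C)=[CH:9]\[C:6](C)=[O:8]`

`CC/[N:5]=[C:2](C)/[CH:9]=[C:6](/C)[O:8][C:1](C)=O>>CC[N:5](/[C:2](C)=[CH:9]\[C:6](C)=[O:8])[C:1](C)=O`

Taken from left to right as drawn, the one reaction is a 1,5-shift of an acyl group from oxygen to nitrogen and so is the other.

The single change between the two reactions is the group on N5: a 4-pyridyl ring in the 4-pyridyl member, an ethyl group in the ethyl member. On the left-hand side of each reaction stands an open chain of five atoms, O8, C6, C9, C2 and N5, with an acetyl group, whose carbonyl carbon is C1, bonded to O8. This chain carries double bonds between C6 and C9 and between C2 and N5. On the right-hand side the acetyl group stands on N5, and O8 is the oxygen of a ketone at C6. In both reactions N5-C1 forms and O8-C1 breaks. C6-O8 rises to a double bond, and so does C2-C9. N5-C2 drops to a single bond, and so does C9-C6. The varied group is bonded directly to N5 on both sides: it sits on an atom whose bonds change. On the right-hand side N5 is bonded by single bonds to that group, to C1 and to C2. In the 4-pyridyl member N5 is bonded to a ring carbon, and the ring nitrogen stands opposite that carbon. In the ethyl member N5 is bonded to the methylene carbon, and the methyl end stands two bonds from N5.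

The same structures, those optimised at B3LYP-D3(BJ)/def2-SVP, are used at both levels; which member has the lower, that is the more negative, reaction energy is said only for differences above 1.0 kcal/mol; one definition serves both members: right-hand side less left-hand side, taken between the reactant and the product, each at its lowest located minimum; what is compared throughout is the electronic reaction energy in the gas phase.

At B3LYP/def2-SVP, -2.3 kcal/mol is computed as the reaction energy of the 4-pyridyl member, -9.5 kcal/mol as that of the ethyl member; the ethyl member's reaction energy is the lower of the two, by 7.2 kcal/mol.

The 4-pyridyl member has a reaction energy of -5.1 kcal/mol at B3LYP-D3(BJ)/def2-SVP, the ethyl member one of -11.5 kcal/mol; the ethyl member's reaction energy is the lower of the two, by 6.4 kcal/mol.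

Subtracting the 4-pyridyl member's reaction energy from the ethyl member's gives the energy of a formal exchange: the ethyl member's reaction forwards, the 4-pyridyl member's backwards.

On going from B3LYP/def2-SVP to B3LYP-D3(BJ)/def2-SVP the reaction energy of the 4-pyridyl member shifts by -2.8 kcal/mol, the one of the ethyl member by -2.0 kcal/mol; that takes the difference from -7.2 kcal/mol to -6.4 kcal/mol: a change of 0.8 kcal/mol.

The count for this class covers 170 pairs built from 149 reactions: by size, reaction energies shift by 2.9 kcal/mol in the median and differences change by 0.6 kcal/mol; eight in ten differences change by no more than 2.2 kcal/mol; for the 112 pairs that can be ranked at B3LYP/def2-SVP, the ranking at B3LYP-D3(BJ)/def2-SVP is the same in 101, reversed in none and too close to call in 11; this pair is part of that count.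

If a further pair from the class is to be judged, estimate the difference at B3LYP-D3(BJ)/def2-SVP by the one at B3LYP/def2-SVP; eight times out of ten the two lie within 2.2 kcal/mol; of the 112 ranked pairs the ranking survives in 101; the 0.6 kcal/mol of a difference compares with 2.9 kcal/mol for a reaction energy on its own: at least double; the 2.2 kcal/mol reflects how the differences scatter, not how accurate either level is.

Carried over unchanged, this pair's difference would be off by 0.8 kcal/mol, within the 2.2 kcal/mol allowed; the ranking is the same both times: the ethyl member lies lower at B3LYP/def2-SVP and at B3LYP-D3(BJ)/def2-SVP.

How often such an estimate holds was counted on some computed cases of the class; for further cases it may hold less often.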